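Which bonds are made and broken in the step `C/[N:7]=[C:6](\c1ccc(C#N)cc1)[O:9][C:2](C)=O>>C[N:7]([C:6](c1ccc(C#N)cc1)=[O:9])[C:2](C)=O`, and what stands at the reacting atoms? N7-C2 has to be made and O9-C2 has to be broken. The step drawn here, read from left to right, is a Mumm rearrangement. The left side is a single molecule, an isoimide. Its acetyl group is attached through the carbonyl carbon C2 to O9, and C2 carries a second oxygen, doubly bonded, and a methyl group. O9 is the oxygen that links C2 to C6. C6 is an imine carbon: it is double-bonded to N7 and carries a benzene ring, and that ring has a cyano group at the position para to C6. N7 has a methyl group as its one further substituent and holds no bond to C2 on this side. The right side is again a single molecule, an imide, an isomer of the left one. N7 is a tertiary amide nitrogen here, single-bonded to its methyl carbon, to C2 and to C6, so it stands between two carbonyl groups: the acetyl group at C2 and the aroyl group at C6. C6-N7 drops to a single bond. C6-O9 rises to a double bond, and O9, with its link to C2 gone, is the carbonyl oxygen of C6. Neither side bears a formal charge. The two reaction energies told here are taken between the reactant and the product, each at its lowest located minimum, as the product side's energy less the reactant side's; everything here is at B3LYP-D3(BJ)/def2-SVP in the gas phase, the geometries and harmonic frequencies too; the class is one in which one molecule becomes another. This step has an electronic reaction energy of -18.3 kcal/mol; with zero-point energy it stands at -17.2 kcal/mol: a correction of +1.1 kcal/mol. Zero-point energy is what vibrations hold even at absolute zero; no molecule is gained or lost here, so the correction reflects stiffer or softer vibrations, not more or fewer of them. Over 14,077 computed steps of every class in which one molecule becomes another (up to 26 non-hydrogen atoms), the median correction is 0.0 kcal/mol, four in five from -0.9 kcal/mol to +1.8 kcal/mol; for any such step of a class not counted here the electronic reaction energy stands as the estimate; margin 1.8 kcal/mol. The 147 steps counted for this class have their median correction at +0.9 kcal/mol, and four in five of the corrections lie between +0.4 kcal/mol and +1.1 kcal/mol; this step lies at the upper end of that range. On a further step of the class the estimate of the reaction energy with zero-point energy is its electronic reaction energy plus 0.9 kcal/mol, give or take 0.5 kcal/mol, as far as that range reaches from the median; both margins are on the correction between the two kinds of energy, neither on the level's own error. This step by the coarser rule: -18.3 kcal/mol unchanged, against -17.2 kcal/mol from the calculation, a gap of 1.1 kcal/mol, inside that rule's margin of 1.8 kcal/mol. With the class's median instead, -18.3 kcal/mol plus 0.9 kcal/mol makes -17.4 kcal/mol, 0.2 kcal/mol away from the computed -17.2 kcal/mol, inside the class's margin of 0.5 kcal/mol; the nearer estimate is the class's.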